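Question: how closely can the barrier for the splitting of `CC1(C)CC(=O)N1` into `C=C(C)C` and `N=C=O` be estimated from related reactions, and how do the estimated bond lengths at the saddle point compare with the calculated ones?

Begin with the structures. The labelled reaction is `C[C:3]1(C)[NH:9][C:5](=O)[CH2:7]1>>C[C:3](C)=[CH2:7].O=[C:5]=[NH:9]`. The reactant is a ring of four atoms as drawn: C3, which bears two methyl groups, is joined to N9; N9 is joined to the carbonyl carbon C5; C5 is joined to the methylene carbon C7; and C7 closes the ring back to C3. The products are two separate molecules, so the ring must be opened at two places. C7-C5 breaks. C3-N9 breaks. The two ring bonds that remain are kept, one in either fragment. C3-C7 rises to a double bond in the hydrocarbon product. N9-C5 rises to a double bond in the product that carries nitrogen and oxygen. The four reacting atoms form a ring of four atoms at the transition state.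

How high is the climb? On conventions, barriers are counted from the minimum at the reactant end of the path; unless something else is named they are given in electronic energy, in the gas phase, at ωB97M-V/def2-TZVP//B3LYP-D3(BJ)/def2-SVP. For this ring opening the calculation finds a 48.1 kcal/mol barrier in electronic energy above the minimum at the reactant end of the path at ωB97M-V/def2-TZVP//B3LYP-D3(BJ)/def2-SVP in the gas phase. The two fragments then lie at a reaction energy of 11.9 kcal/mol in electronic energy between the minima at the two ends of the path at ωB97M-V/def2-TZVP//B3LYP-D3(BJ)/def2-SVP in the gas phase. Regarding the place of the summit on the path, the saddle point is late.

What could have been said beforehand, from related reactions alone? What makes them related, and how many are counted?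

What makes these reactions one class: C7-C5 and C3-N9 break, and C3-C7 and N9-C5 change their bond order; one reactant molecule; the RGD1 data set, computed anew at B3LYP-D3(BJ)/def2-SVP. Nothing else is shared by rule. The numbers of the class are counted over the 40 reactions of this class from the RGD1 data set that we have computed anew, each with a path of our own that joins its two ends.

The anchor is a median barrier of the class of 51.0 kcal/mol in electronic energy above the minimum at the reactant end of the path. The spread around it is marked by a 10th-percentile barrier of the class of 37.8 kcal/mol and a 90th-percentile barrier of the class of 75.7 kcal/mol. Applied to the present case, the class card's estimate of 51.8 kcal/mol for the barrier in electronic energy above the minimum at the reactant end of the path at ωB97M-V/def2-TZVP//B3LYP-D3(BJ)/def2-SVP in the gas phase, made without this reaction, came out 3.7 kcal/mol too high. How reliable is this way of estimating over the whole set? The count yields a mean absolute error of 11.5 kcal/mol for the card's own estimate of the barrier in electronic energy (the median of the other members), each member left out in turn.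

Now the lengths of the two breaking bonds. The set has a median C7-C5 length of 1.87 Å at the transition states of the class, with a 90th-percentile C7-C5 length of 2.57 Å and a 90th-percentile C3-N9 length of 2.51 Å. The optimised saddle point of this reaction has 1.81 Å for C7-C5 and 2.35 Å for C3-N9 at the transition state. For the carbon-carbon bond, the class card's estimate of 1.89 Å for C7-C5 at the transition state, made without this reaction, came out 0.08 Å too long. For the carbon-nitrogen bond, the class card's estimate of 2.14 Å for C3-N9 at the transition state, made without this reaction, came out 0.21 Å too short. Which of the two breaking bonds has come further at the summit? For the measure used, bond orders are Wiberg bond orders in the IAO basis, at B3LYP-D3(BJ)/def2-SVP. By that measure, C3-N9 is further along than C7-C5 at the transition state.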